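`CO[C@H:2]1[C:1](=O)[CH:4]=[C:5]1Oc1ccccc1`

Cyclobutenone notes, on what a barrier means. The four-membered ring holds C1, C2, C4 and C5. C1 is the carbonyl carbon. C2 sits next to it and carries a methoxy group and one hydrogen. C4 is a ring carbon with one hydrogen, joined to C1 and double-bonded to C5. C5 carries the phenoxy group and closes the ring to C2.

The drawn reaction: `CO[C@H:2]1[C:1](=O)[CH:4]=[C:5]1Oc1ccccc1>>CO/[CH:2]=[C:5](\Oc1ccccc1)[CH:4]=[C:1]=O`. Reading across, C1-C2 breaks, C1-C4 rises to a double bond, C5-C2 rises to a double bond and C4-C5 drops to a single bond.

The step drawn here, read from left to right, is an electrocyclic ring opening of a cyclobutenone to a vinylketene.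

The forecaster expected the methoxy group on C2 to lower the barrier by donating into the developing orbital at C2. It reasoned that a ketene would cost energy against the conjugated ketone of the reactant. The forecaster concluded that opening the four-membered ring and extending the conjugation would outweigh that cost.

Time for energies. What follows is electronic energy at ωB97M-V/def2-TZVP on geometries from B3LYP-D3(BJ)/def2-SVP in the gas phase wherever nothing else is named, with each barrier counted from the reactant at its lowest located minimum. For the opening, the calculation finds a 24.3 kcal/mol barrier in electronic energy above the reactant at its lowest located minimum at ωB97M-V/def2-TZVP//B3LYP-D3(BJ)/def2-SVP in the gas phase. The blind forecast of 26.0 kcal/mol for the barrier in electronic energy above the reactant at its lowest located minimum at ωB97M-V/def2-TZVP//B3LYP-D3(BJ)/def2-SVP in the gas phase came out 1.7 kcal/mol too high, which counts as a hit.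

That is one way of quoting this saddle point, so now the kinds of energy, in order. First on the ladder stands a 22.6 kcal/mol barrier in electronic energy with zero-point energy above the reactant at its lowest located minimum at ωB97M-V/def2-TZVP//B3LYP-D3(BJ)/def2-SVP in the gas phase. Next stands a 22.7 kcal/mol barrier in enthalpy above the reactant at its lowest located minimum at ωB97M-V/def2-TZVP//B3LYP-D3(BJ)/def2-SVP in the gas phase.

The free energy of activation is the gap in free energy between the saddle point and the reactant, the quantity a rate goes by. Here the step has a 22.3 kcal/mol barrier in free energy (harmonic, 1 atm) above the reactant at its lowest located minimum at ωB97M-V/def2-TZVP//B3LYP-D3(BJ)/def2-SVP in the gas phase. Switching the standard state gives a 22.3 kcal/mol barrier in free energy (harmonic, 1 M) above the reactant at its lowest located minimum at ωB97M-V/def2-TZVP//B3LYP-D3(BJ)/def2-SVP in the gas phase. The low-mode treatment gives a 22.5 kcal/mol barrier in free energy (low modes after Grimme, 1 atm) above the reactant at its lowest located minimum at ωB97M-V/def2-TZVP//B3LYP-D3(BJ)/def2-SVP in the gas phase. Its standard-state switch gives a 22.5 kcal/mol barrier in free energy (low modes after Grimme, 1 M) above the reactant at its lowest located minimum at ωB97M-V/def2-TZVP//B3LYP-D3(BJ)/def2-SVP in the gas phase.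

I keep two shifts from the geometry's own level as well. Going from electronic energy to free energy (harmonic, 1 atm) at B3LYP-D3(BJ)/def2-SVP in the gas phase lowers the barrier, counted from the reactant at its lowest located minimum, by 2.0 kcal/mol. Beside it, going from electronic energy to free energy (low modes after Grimme, 1 atm) at B3LYP-D3(BJ)/def2-SVP in the gas phase lowers the barrier, counted from the reactant at its lowest located minimum, by 1.8 kcal/mol.

Now the same geometries under other levels. Keeping the structures of the saddle point and of the minima on both sides as B3LYP-D3(BJ)/def2-SVP gave them, the barrier in electronic energy above the reactant at its lowest located minimum in the gas phase is 21.5 kcal/mol at B3LYP-D3(BJ)/def2-SVP, 19.4 kcal/mol at B3LYP-D3(BJ)/def2-TZVP, 24.6 kcal/mol at ωB97X-D/6-311+G(d,p) and 24.3 kcal/mol at ωB97M-V/def2-TZVP. First the basis set: set against B3LYP-D3(BJ)/def2-SVP, B3LYP-D3(BJ)/def2-TZVP//B3LYP-D3(BJ)/def2-SVP lowers the barrier, counted from the reactant at its lowest located minimum, by 2.1 kcal/mol, both in electronic energy in the gas phase. Then the other direction: set against B3LYP-D3(BJ)/def2-SVP, ωB97X-D/6-311+G(d,p)//B3LYP-D3(BJ)/def2-SVP raises the barrier, counted from the reactant at its lowest located minimum, by 3.1 kcal/mol, both in electronic energy in the gas phase.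

Last, where the step leads. The step ends on a reaction energy of 4.3 kcal/mol in electronic energy between the minima at the two ends of the path at ωB97M-V/def2-TZVP//B3LYP-D3(BJ)/def2-SVP in the gas phase. The same ends show a reaction energy of 0.4 kcal/mol in electronic energy between the minima at the two ends of the path at B3LYP-D3(BJ)/def2-SVP in the gas phase. The final count brings a reaction energy of 3.1 kcal/mol in electronic energy between the separate, relaxed molecules of the two sides at ωB97M-V/def2-TZVP//B3LYP-D3(BJ)/def2-SVP in the gas phase. The blind forecast of -3.0 kcal/mol for the reaction energy in electronic energy between the separate, relaxed molecules of the two sides at ωB97M-V/def2-TZVP//B3LYP-D3(BJ)/def2-SVP in the gas phase came out 6.1 kcal/mol too low.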